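On seeing `CC=O` and `C[C@@H]1CO1`, the forecaster thought of an insertion in which four bonds change at once. The forecaster reasoned that this would be no simple polar addition. It reasoned that the ring would have to open at a carbon-carbon bond, and that a hydrogen would have to reach a carbon that is itself detaching from its neighbour.

What do the drawn structures themselves say? The labelled reaction is `C[CH:5]=O.C[C@H:3]1O[CH2:7]1>>C[C:5](=O)[C@@H:3](C)O[CH3:7]`. In the reactants H5 sits on the carbonyl carbon C5, and C3 and C7 are the two carbons of a three-membered ring with one oxygen. In the product `[CH3:7]O[C@H:3](C)[C:5](C)=O` the oxygen bridges C3 and C7 as an open ether. Between the two pictures C3-C5 forms and C7-H5 forms. C5-H5 breaks and C3-C7 breaks. The four reacting atoms make a ring of four at the saddle point.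

How high should such a step stand? The forecaster argued that a rearrangement of this kind would demand much bond stretching before any new bonding could compensate, so it expected a very high barrier. The forecaster judged the two methyl groups to be side matters. It thought that the cost of breaking the ring carbon-carbon bond would dominate.

Where should the saddle point lie? The forecaster expected a product notably more stable than the reactants. It reasoned, all the same, that the ring bond would have to be largely broken before the new bonds were well formed. The forecaster concluded that the transition state would be central, with the new carbon-carbon bond expected to be long and with the hydrogen expected about equally distant from its two carbons.

What has to be known before these expectations can be weighed? The geometry comes before anything else. The calculation gives lengths of 1.86 Å for C7-H5 and 1.99 Å for C3-C5 and 1.15 Å for C5-H5 and 1.99 Å for C3-C7 at the transition state.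

Distances alone do not say how far each bond has changed, and for that a definition is needed: the charges are IAO charges and the bond orders are of Wiberg's kind, in the IAO basis, at B3LYP-D3(BJ)/def2-SVP on the data set's geometries. On the two breaking bonds: C3-C7 stands at 74% of its change in bond order at the transition state, and C5-H5 stands at 17% of its change in bond order. On the two forming bonds: C3-C5 stands at 54% of its change in bond order, and C7-H5 stands at 12% of its change in bond order. Over the whole set, the four forming and breaking bonds have made 39% of their change in bond order on average. The calculation also gives a synchronicity of 0.58 at the transition state.

Next come the energies, and a sceptic asks what kind they are and whose. The convention is this: energies are given in electronic energy at B3LYP-D3/TZVP in the gas phase, unless something else is named, and a barrier is counted from the separate reactants, each as the data set optimised it on its own. The saddle point and the energies, at B3LYP-D3/TZVP, come from the RGD1 data set, which assigned the saddle point to this reaction with a trained classifier and reports no path followed from it at a DFT level; ours, on the data set's geometries, are the bond orders and charges, at B3LYP-D3(BJ)/def2-SVP. For the forward direction the calculation gives a 79.5 kcal/mol barrier in electronic energy at B3LYP-D3/TZVP in the gas phase (above the separate reactants, each as the data set optimised it on its own). Between the two sides it gives a -29.7 kcal/mol reaction energy in electronic energy at B3LYP-D3/TZVP in the gas phase (between the molecules of the two sides, each as the data set optimised it on its own). For the way back it gives a 109.2 kcal/mol reverse barrier in electronic energy at B3LYP-D3/TZVP in the gas phase (above the product as the data set optimised it on its own).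

Now the verdicts, item by item. On the height: the blind forecast of 62.0 kcal/mol for the barrier in electronic energy at B3LYP-D3/TZVP in the gas phase (above the separate reactants, each as the data set optimised it on its own) lies 17.5 kcal/mol under the calculated value. On the place of the saddle point: the blind forecast that the transition state would be central does not hold: the saddle point is early. On the bond to hydrogen: the blind forecast of 1.40 Å for C7-H5 at the transition state is 0.46 Å shorter than the calculated value. On the new carbon-carbon bond: the forecast of 2.20 Å for C3-C5 is 0.21 Å longer than the calculated value.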